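Start with what sits on and next to the reacting atoms, which you can read off the reaction as drawn: `O=[C:7]([N:1]=[N+:9]=[N-:5])[C:6]1(c2ccccc2Cl)CCC1>>[N:5]#[N:9].O=[C:7]=[N:1][C:6]1(c2ccccc2Cl)CCC1`. The step drawn here, read from left to right, is a Curtius rearrangement. What stands on the left? One molecule, an acyl azide. Its carbonyl carbon is C7, joined to oxygen by a double bond and to two further neighbours, C6 and N1, by single bonds. From N1 the azide chain runs to N9 and on to N5, with a formal plus charge on N9 and a formal minus charge on N5. And what does C6 carry? Besides C7, it bears a phenyl ring with chlorine on the ring carbon next to the point of attachment, and two methylene groups. Those methylene groups belong to a cyclobutane: count its carbons and you get four. What stands on the right? Two molecules. One is dinitrogen, made up of N5 and N9, with a triple bond between them. The other is an isocyanate, in which C7 stands between oxygen and N1, and N1 stands between C7 and C6. Which bonds are gone? C6-C7 breaks, and N1-N9 breaks. Which bond is new? C6-N1 forms. And what becomes of the bond you already have between C7 and N1? C7-N1 rises to a double bond. By reaction energy is meant the difference between the separate, relaxed molecules of the two sides; the energies are electronic, in the gas phase; the geometries come from B3LYP-D3(BJ)/def2-SVP and stay the same at both levels. From B3LYP-D3(BJ)/def2-SVP to B3LYP-D3(BJ)/def2-TZVP this step's reaction energy goes from -44.2 kcal/mol to -49.4 kcal/mol, a shift of -5.2 kcal/mol. Among the 224 steps counted for this class, the shift has a median of -4.8 kcal/mol, eight of ten from -5.4 kcal/mol to -4.5 kcal/mol; among those counted, this step lies inside that span. For a further step in this class, the class's rule gives that step's reaction energy at B3LYP-D3(BJ)/def2-TZVP as the one at B3LYP-D3(BJ)/def2-SVP less 4.8 kcal/mol, with a margin of 0.6 kcal/mol, as far as that span reaches from the median; the margin is on the shift between the two levels alone, not on how accurate either level is. Worked on this step, -44.2 kcal/mol less 4.8 kcal/mol makes -49.0 kcal/mol; at B3LYP-D3(BJ)/def2-TZVP the calculation gives -49.4 kcal/mol, 0.4 kcal/mol away, inside the margin.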